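Two bonds have to be made in `CC[C:5]#[N+:9][N-:6]C.C1CC1[C:4]#[CH:3]>>CC[c:5]1[n:9][n:6](C)[cH:3][c:4]1C1CC1`: C5-C4 and N6-C3. Nothing drawn has to break outright. C5-N9 and C4-C3 are drawn as triple bonds on the left and stand as ring bonds on the right. The formal charges on N9 and N6 are gone from the neutral five-membered ring, which carries an ethyl group on C5, a cyclopropyl group on C4 and a methyl group on N6.

As drawn, from left to right, this step is a 1,3-dipolar cycloaddition of a nitrile imine to an alkyne.

Which structures do all the energies rest on? The saddle point and the minima on both sides were optimised at B3LYP-D3(BJ)/def2-SVP, and every other level here is a single point on those structures.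

How high is the barrier at the level that produced the geometry? From here on, energies are given in electronic energy at B3LYP-D3(BJ)/def2-SVP in the gas phase and a barrier is counted from the separated molecules, unless something else is named. The step has a 5.3 kcal/mol barrier at B3LYP-D3(BJ)/def2-SVP in the gas phase, in electronic energy, above the separated molecules.

What do the other levels give for this same saddle point? Keeping the functional and exchanging the basis set, the calculation arrives at a 4.2 kcal/mol barrier at B3LYP-D3(BJ)/6-31G(d)//B3LYP-D3(BJ)/def2-SVP in the gas phase, in electronic energy, above the separated molecules. The next two levels share a functional of their own and differ in basis set. One of them assigns the step a 7.0 kcal/mol barrier at M06-2X/6-31G(d)//B3LYP-D3(BJ)/def2-SVP in the gas phase, in electronic energy, above the separated molecules. The other assigns it an 8.4 kcal/mol barrier at M06-2X/6-311+G(d,p)//B3LYP-D3(BJ)/def2-SVP in the gas phase, in electronic energy, above the separated molecules. The remaining level gives a 7.7 kcal/mol barrier at ωB97X-D/def2-SVP//B3LYP-D3(BJ)/def2-SVP in the gas phase, in electronic energy, above the separated molecules.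

What happens to the energy between the two ends of the step, the relaxed reactants and the relaxed product? The starting entry is a reaction energy of -109.8 kcal/mol at B3LYP-D3(BJ)/def2-SVP in the gas phase, in electronic energy, between the separate, relaxed molecules of the two sides. Next comes a reaction energy of -109.7 kcal/mol at B3LYP-D3(BJ)/6-31G(d)//B3LYP-D3(BJ)/def2-SVP in the gas phase, in electronic energy, between the separate, relaxed molecules of the two sides. The pair that shares a functional has a reaction energy of -115.0 kcal/mol at M06-2X/6-31G(d)//B3LYP-D3(BJ)/def2-SVP in the gas phase, in electronic energy, between the separate, relaxed molecules of the two sides, and then a reaction energy of -109.3 kcal/mol at M06-2X/6-311+G(d,p)//B3LYP-D3(BJ)/def2-SVP in the gas phase, in electronic energy, between the separate, relaxed molecules of the two sides. The series ends with a reaction energy of -119.4 kcal/mol at ωB97X-D/def2-SVP//B3LYP-D3(BJ)/def2-SVP in the gas phase, in electronic energy, between the separate, relaxed molecules of the two sides.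

How large is each shift of the barrier against the level of the geometry, and in which direction? Taking the levels in the same sequence, going from B3LYP-D3(BJ)/def2-SVP to B3LYP-D3(BJ)/6-31G(d)//B3LYP-D3(BJ)/def2-SVP, in electronic energy in the gas phase, lowers the barrier, counted from the separated molecules, by 1.1 kcal/mol. Next, going from B3LYP-D3(BJ)/def2-SVP to M06-2X/6-31G(d)//B3LYP-D3(BJ)/def2-SVP, in electronic energy in the gas phase, raises the barrier, counted from the separated molecules, by 1.7 kcal/mol. Then going from B3LYP-D3(BJ)/def2-SVP to M06-2X/6-311+G(d,p)//B3LYP-D3(BJ)/def2-SVP, in electronic energy in the gas phase, raises the barrier, counted from the separated molecules, by 3.1 kcal/mol. Finally, going from B3LYP-D3(BJ)/def2-SVP to ωB97X-D/def2-SVP//B3LYP-D3(BJ)/def2-SVP, in electronic energy in the gas phase, raises the barrier, counted from the separated molecules, by 2.4 kcal/mol.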